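Start with what sits on the reacting atoms in `COC(OC)[N:6]([CH:9]=[O:8])[Si:1](C)(C)C>>COC(OC)/[N:6]=[CH:9]/[O:8][Si:1](C)(C)C`. On the left, nitrogen N6 carries three groups: a dimethoxymethyl group, a trimethylsilyl group through Si1, and a formyl group through C9. As drawn, from left to right, this step is a 1,3-shift of a silyl group from nitrogen to oxygen. What does each reacting atom hold in the reactant? Si1 has its three methyl groups and N6. C9 has one hydrogen, N6 and O8, and O8 is bonded to C9 alone, by a double bond. Count the atoms on both sides and you find the same ones: the two structures are isomers, neither with a formal charge. Which bonds change? Si1-N6 breaks, and Si1-O8 forms. You then redraw the nitrogen-carbon-oxygen unit: N6-C9 rises to a double bond, and C9-O8 drops to a single bond. What is new in the product? O8 now bears the trimethylsilyl group and links it to C9, and N6 bears the dimethoxymethyl group and its double bond to C9. Both barriers are electronic energies in the gas phase, counted from the reactant at its lowest located minimum, on geometries from B3LYP-D3(BJ)/def2-SVP. -1.3 kcal/mol: by so much this step's barrier moves from B3LYP-D3(BJ)/def2-SVP, 22.8 kcal/mol, to B3LYP-D3(BJ)/def2-TZVP, 21.5 kcal/mol. In its class, 185 steps computed alike, the same change comes to -0.5 kcal/mol in the median and to between -0.9 kcal/mol and -0.2 kcal/mol in eight of ten: this step lies under the lower end of that span. What carries over to a next step computed alike is the barrier at B3LYP-D3(BJ)/def2-SVP plus the class's median, with an allowance of 0.4 kcal/mol, as an estimate of the barrier at B3LYP-D3(BJ)/def2-TZVP: the sum lay that near in eight of ten or more of the steps counted. For this step the sum of 22.8 kcal/mol and the median is 22.3 kcal/mol; the barrier at B3LYP-D3(BJ)/def2-TZVP is 21.5 kcal/mol, 0.8 kcal/mol away, outside the allowance; without the median the distance is 1.3 kcal/mol. This step belongs to the 185 steps counted.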